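`C[C:9]1(C)[S:8][CH:6]=[CH:5][CH:3]=[C:1]1c1ccc([N+](=O)[O-])cc1`

Bonds to make and break: S8-C9 is the one that breaks, and no pair of atoms gets newly joined, so everything else is a shift of double bonds among atoms already bonded: `C[C:9]1(C)[S:8][CH:6]=[CH:5][CH:3]=[C:1]1c1ccc([N+](=O)[O-])cc1>>C[C:9](C)=[C:1](c1ccc([N+](=O)[O-])cc1)/[CH:3]=[CH:5]\[CH:6]=[S:8]`.

As drawn, from left to right, this step is a six-electron ring opening of a 2H-thiopyran, in which the bond from sulfur to the saturated ring carbon breaks, to an open-chain thiocarbonyl compound with a cis middle double bond.

Going round the reactant ring, the six atoms are S8, C6, C5, C3, C1 and C9, and C9 closes the ring onto S8. S8 carries no substituent and sits between C6 and C9 with a single bond to each. C9 is the saturated carbon and bears two methyl groups. The ring has two double bonds, C5-C6 and C1-C3, with the single bond C3-C5 linking them. C6, C5 and C3 each bear one hydrogen. C1 has no hydrogen: it bears the aryl group, a benzene ring with a nitro group para to the point of attachment, and a single bond joins it to C9.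

In the open chain, S8 is bonded to C6 alone and is the terminal atom. S8-C6 rises to a double bond, giving the thiocarbonyl end, with its one hydrogen on C6. C3-C5 rises to a double bond in the middle of the chain. C9-C1 rises to a double bond, which makes C9 the dimethyl-substituted end and leaves the aryl group on an alkene carbon. C1-C3 and C5-C6 each drop to a single bond.

The two barriers are taken from the reactant at its lowest located minimum; one level serves throughout, B3LYP-D3(BJ)/def2-SVP in the gas phase, for geometries and harmonic frequencies too; in this class one molecule passes through the saddle point.

The energy that vibrations keep at absolute zero, the zero-point energy, differs between starting point and saddle point: that difference is added to the electronic barrier.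

For this step the calculation gives 23.8 kcal/mol in electronic energy and 22.3 kcal/mol with zero-point energy: its correction is -1.5 kcal/mol.

53 steps of the class are counted: their median correction is -1.4 kcal/mol, and four of five run from -1.5 kcal/mol to -1.2 kcal/mol; this step's correction lies at the lower end of that range.

With 1.4 kcal/mol taken off, the electronic barrier met the barrier with zero-point energy within 0.2 kcal/mol in at least four of five counted steps; the same serves for a further step of the class.

The rule's answer for this step is 22.4 kcal/mol, the calculated barrier 22.3 kcal/mol; they part by 0.1 kcal/mol: inside the margin.

How often such an estimate holds was counted on some computed cases of the class; for further cases it may hold less often.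

B3LYP-D3(BJ)/def2-SVP puts this step's electronic barrier too low: on the same geometries ωB97M-V/def2-TZVP gives 31.6 kcal/mol.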